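`[CuH:3]<-1(<-[C:4]2N(c3c(C)cc(cc3C)C)C=CN2c2c(cc(C)cc2C)C)<-[CH2:2]=[CH:5]1Cn1cc(c2ccccc12)C(c1nccs1)=O`

On both sides of this step C4 stays bonded to Cu3, and the same tail stays on C5: a methylene joined to the nitrogen of a fused ring system, which in turn carries a ketone bearing a ring of sulfur and nitrogen.

`[CuH:3]<-1(<-[C:4]2N(c3c(C)cc(cc3C)C)C=CN2c2c(cc(C)cc2C)C)<-[CH2:2]=[CH:5]1Cn1cc(c2ccccc12)C(c1nccs1)=O>>[Cu:3](<-[C:4]1N(C=CN1c1c(C)cc(cc1C)C)c1c(cc(cc1C)C)C)[C@H:5]([CH3:2])Cn1cc(c2c1cccc2)C(c1sccn1)=O`

The drawing shows an insertion of an alkene into a copper-hydrogen bond that leaves copper on the inner carbon. Arrows in the drawing mark atoms through which ligands lend electrons to the metal, and arrows from neighbouring carbons stand for one side-on hold. The ligands of Cu3 at the start include a dimesityl imidazolylidene carbene, and H3 and the alkene C5-C2 sit on the metal beside it. The atoms that move are H3, C2 and Cu3, with C5 as the carbon that takes up the metal. As drawn, C2-H3 forms, and Cu3-H3 and Cu3-C2 break. The end form has a stereocentre at C5, which carries Cu3, a methyl group built on C2, and the methylene of the tail.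

Three questions stay open on paper. Which way round does the alkene add? The drawing fixed the direction of addition, the calculation did not choose it, and the direction with Cu3 on C2 is not told here. Do the ketone or the other rings get a turn at H3? No other reactive group of the molecule was tried. Which spin state do the structures take? The complex was computed as a singlet throughout.

Both energies and geometries come from the neural network potential OrbMol v2; OrbMol v2 approximates ωB97M-V/def2-TZVPD, and a small network taught at that level on similar steps corrected geometries and energies alike.

Take the moving atoms first. Cu3-H3 goes from 1.57 Å at the start to 1.59 Å at the saddle. Cu3-C2 is 2.03 Å at the start and 2.01 Å at the saddle. C2-H3 is 1.61 Å in the transition state. Now look at the alkene and the ligand. At the start C5-C2 is 1.38 Å, at the saddle point 1.45 Å. At the saddle point Cu3-C4 measures 1.90 Å. No bond lengths are given for the end, as too few were checked.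

Counting starts at the starting form, with gas-phase electronic energy.

The step opens with a climb of 13.5 kcal/mol to the saddle point.

The path began from one starting conformer.

The step ends 20.6 kcal/mol below its start. The same profile gives 34.1 kcal/mol for the reverse step. Electronic energies contain no zero-point energy, while a hydrogen moves in this step.

The earlier and later steps of the cycle were not computed.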